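For the step `C/[N:1]=[N:7]/[O:4][CH3:2]>>C/[N:1]=[N+:7](/[O-:4])[CH3:2]`, what is the barrier in each of two kinds of calculation, where does the difference between them stand among steps of the same class, and what allowance does it give for a next step? As drawn, `C/[N:1]=[N:7]/[O:4][CH3:2]` carries a methyl group on N1 and a methoxy group on N7, and the oxygen of that group, O4, links N7 to the methyl carbon C2. The bonds that change in this step: a carbon-nitrogen bond forms and a carbon-oxygen bond breaks; the members of its class, steps that start from one molecule, drawn from two public data sets and recomputed here, share this pattern. Of a structure only the changing bonds, and which of them have an atom in common, decide on membership; 10 non-hydrogen atoms is the largest member's size. The reactant is an uncharged open chain of five non-hydrogen atoms, with a double bond between N1 and N7 drawn trans: the methyl group on N1 and O4 stand on opposite sides of it. In this step C2-O4 breaks and C2-N7 forms. At the saddle point, C2, O4 and N7 form a three-membered ring, and N1 lies outside it. The product, `C/[N:1]=[N+:7](\[CH3:2])[O-:4]`, is an isomer of the reactant whose new bond is C2-N7: N7 now bears three neighbours, N1, O4 and C2, and a positive formal charge, while O4 is terminal, bonded to N7 alone, with a negative formal charge. C2 is drawn on the same side of the double bond as the methyl group on N1. Electronic energies in the gas phase, barriers from the minimum at the reactant end of the path; both levels on geometries from B3LYP-D3(BJ)/def2-SVP. At B3LYP-D3(BJ)/def2-SVP this step's barrier is 73.0 kcal/mol, at ωB97M-V/def2-TZVP 74.6 kcal/mol: a move by +1.6 kcal/mol. Of its class 120 steps are computed alike: for them that move has a median of -0.6 kcal/mol, and eight of ten lie between -2.1 kcal/mol and +3.6 kcal/mol: this step lies inside that span. The class's median move, -0.6 kcal/mol, is smaller than the allowance, so it is the allowance that counts; take the barrier at B3LYP-D3(BJ)/def2-SVP of a next step computed alike and add the median of its class; the barrier at ωB97M-V/def2-TZVP should lie within 4.2 kcal/mol of that: eight of ten or more of the counted steps lay inside. Left as it stands, this step's 73.0 kcal/mol at B3LYP-D3(BJ)/def2-SVP lies 1.6 kcal/mol from its barrier at ωB97M-V/def2-TZVP; adding the median gives 72.4 kcal/mol and leaves 2.2 kcal/mol: within the allowance; on this step the median added makes the miss larger, not smaller. This step belongs to the 120 steps counted.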